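`C=C/[CH:6]=[N+:3](/C)[O-:9].CC[C:1](C)=[CH2:7]`

Notes to self on one saddle point. Start with the drawing. C6 carries a vinyl group and one hydrogen and is double-bonded to N3. N3 carries a methyl group and O9, with the positive formal charge on N3 and the negative one on O9. On the other partner, C1 carries a methyl group and an ethyl group and is double-bonded to C7, a methylene end. The whole step as drawn: `C=C/[CH:6]=[N+:3](/C)[O-:9].CC[C:1](C)=[CH2:7]>>C=C[C@H:6]1[N:3](C)[O:9][CH2:7][C@@:1]1(C)CC`.

As drawn, from left to right, this step is a 1,3-dipolar cycloaddition of a nitrone to an alkene.

C6-C1 forms and O9-C7 forms, closing a ring of five atoms. C6-N3 drops to a single bond, and C1-C7 drops to a single bond.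

The forecaster reasoned that the vinyl group on C6 would make this nitrone a somewhat better partner. In the forecaster's view the unactivated alkene would keep the barrier in the ordinary range. The forecaster reasoned that forming the fully substituted C1 should add some cost. The forecaster expected a barrier near the middle of that range. For the energy of the whole step, the forecaster argued that two new sigma bonds should replace a carbon-carbon pi bond and the nitrone pi system. The forecaster reasoned that lost vinyl conjugation, a weak nitrogen-oxygen single bond and the new quaternary center would moderate the gain. The forecaster concluded that the step should be clearly downhill.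

Now the climb itself. For the energies, unless something else is named, barriers are counted from the separated molecules and given in electronic energy, in the gas phase, at ωB97M-V/def2-TZVP//B3LYP-D3(BJ)/def2-SVP. The calculation finds a 21.6 kcal/mol barrier in electronic energy above the separated molecules at ωB97M-V/def2-TZVP//B3LYP-D3(BJ)/def2-SVP in the gas phase. The blind forecast of 15.0 kcal/mol for the barrier in electronic energy above the separated molecules at ωB97M-V/def2-TZVP//B3LYP-D3(BJ)/def2-SVP in the gas phase turned out 6.6 kcal/mol too low.

Next, the kind of energy. Zero-point energy is the vibrational energy that a molecule keeps even at absolute zero. With that term included, the saddle point stands at a 23.0 kcal/mol barrier in electronic energy with zero-point energy above the separated molecules at ωB97M-V/def2-TZVP//B3LYP-D3(BJ)/def2-SVP in the gas phase.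

Enthalpy comes next, with a 22.3 kcal/mol barrier in enthalpy above the separated molecules at ωB97M-V/def2-TZVP//B3LYP-D3(BJ)/def2-SVP in the gas phase.

Free energy brings in a 36.5 kcal/mol barrier in free energy (harmonic, 1 atm) above the separated molecules at ωB97M-V/def2-TZVP//B3LYP-D3(BJ)/def2-SVP in the gas phase. Changing the treatment of the low modes gives a 36.7 kcal/mol barrier in free energy (low modes after Grimme, 1 atm) above the separated molecules at ωB97M-V/def2-TZVP//B3LYP-D3(BJ)/def2-SVP in the gas phase. Changing the standard state as well gives a 34.8 kcal/mol barrier in free energy (low modes after Grimme, 1 M) above the separated molecules at ωB97M-V/def2-TZVP//B3LYP-D3(BJ)/def2-SVP in the gas phase. With the harmonic treatment at that standard state, the climb is a 34.6 kcal/mol barrier in free energy (harmonic, 1 M) above the separated molecules at ωB97M-V/def2-TZVP//B3LYP-D3(BJ)/def2-SVP in the gas phase.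

Now hold the geometries and change the level. Keeping the structures of the saddle point and of the minima on both sides as B3LYP-D3(BJ)/def2-SVP gave them, the barrier in electronic energy above the separated molecules in the gas phase is 16.9 kcal/mol at B3LYP-D3(BJ)/def2-SVP, 22.6 kcal/mol at B3LYP-D3(BJ)/def2-TZVP, 20.7 kcal/mol at PBE0-D3(BJ)/def2-TZVP, 18.5 kcal/mol at ωB97X-D/def2-SVP and 21.6 kcal/mol at ωB97M-V/def2-TZVP.

The continuum models come last. Going from the gas phase to the SMD (solvation model based on density) continuum model of acetonitrile at B3LYP-D3(BJ)/def2-SVP, in electronic energy, raises the barrier, counted from the separated molecules, by 3.2 kcal/mol. Going from the gas phase to the SMD (solvation model based on density) continuum model of toluene at B3LYP-D3(BJ)/def2-SVP, in electronic energy, raises the barrier, counted from the separated molecules, by 2.4 kcal/mol.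

Finally, where the step leads. The blind forecast of -26.0 kcal/mol for the reaction energy in electronic energy between the separate, relaxed molecules of the two sides at ωB97M-V/def2-TZVP//B3LYP-D3(BJ)/def2-SVP in the gas phase turned out 0.1 kcal/mol too low, which counts as a hit. The step has a -25.9 kcal/mol reaction energy in electronic energy between the separate, relaxed molecules of the two sides at ωB97M-V/def2-TZVP//B3LYP-D3(BJ)/def2-SVP in the gas phase. The path has a -22.6 kcal/mol reaction energy in electronic energy between the minima at the two ends of the path at ωB97M-V/def2-TZVP//B3LYP-D3(BJ)/def2-SVP in the gas phase.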